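Which bonds have to be made and broken in `CC[C:3]1=[C:2](C)[N:5](C)[C:6](=[O:9])[C:7]1=O>>CC[C:3](/[C:2](C)=[N:5]/C)=[C:7]=O.[C-:6]#[O+:9]`? As drawn, from left to right, this step is a loss of carbon monoxide from a pyrrole-2,3-dione to an imidoylketene. Start with the breaks: N5-C6 breaks and C6-C7 breaks. Does any pair of atoms that stood apart become bonded? Read the labels and you find none: every bond on the right joins atoms that are already joined on the left. What do you have on the left? One molecule, `CC[C:3]1=[C:2](C)[N:5](C)[C:6](=[O:9])[C:7]1=O`, a five-membered ring with carbonyl groups on C6 and C7. N5-C6 is the ring's amide bond, and C6-C7 joins the two carbonyl carbons. And on the right? Two molecules: the open chain `CC[C:3](=[C:7]=O)/[C:2](C)=[N:5]/C` and carbon monoxide, `[C-:6]#[O+:9]`, which consists of C6 and O9. Now go through the drawn bonds that change their order. C3-C2 drops to a single bond. N5-C2 rises to a double bond. C7-C3 rises to a double bond, and C7 keeps its oxygen, which gives the ketene end of the chain. C6-O9 is a double bond in the ring and a triple bond in carbon monoxide, with a formal negative charge on C6 and a formal positive charge on O9. What sits on the reacting atoms? An ethyl group on C3, a methyl group on C2 and a second methyl group on N5. For both reaction energies the reactant side's energy is taken off the product side's: a difference between the separate, relaxed molecules of the two sides; geometries, harmonic frequencies and energies are all computed at B3LYP-D3(BJ)/def2-SVP in the gas phase; in this class one molecule becomes two. For this step the calculation gives a reaction energy of 43.4 kcal/mol in electronic energy and of 38.7 kcal/mol with zero-point energy: its correction is -4.7 kcal/mol. Every vibration keeps some energy even at absolute zero, its zero-point energy; two molecules made from one have fewer vibrations together than the one had. Over all 8,144 computed steps in which one molecule becomes two, whatever their class, none larger than 24 non-hydrogen atoms, the corrections have their median at -3.8 kcal/mol; -5.0 kcal/mol to -2.4 kcal/mol holds four in five; for a step whose class is not counted, that gives: electronic reaction energy less 3.8 kcal/mol, margin 1.4 kcal/mol. The 226 steps counted for this class have their median correction at -4.8 kcal/mol, and four in five of the corrections lie between -5.1 kcal/mol and -4.6 kcal/mol; this step lies inside that range. The reaction energy with zero-point energy of a further step of this class is estimated by its electronic reaction energy less 4.8 kcal/mol, the margin being 0.3 kcal/mol, as far as that range reaches from the median; what the margin covers is the correction's spread, not the error of a reaction energy. This step by the coarser rule: 39.6 kcal/mol, against 38.7 kcal/mol from the calculation, a gap of 0.9 kcal/mol, inside that rule's margin of 1.4 kcal/mol. With the class known, 43.4 kcal/mol less 4.8 kcal/mol comes to 38.6 kcal/mol, which leaves 0.1 kcal/mol to the computed 38.7 kcal/mol, inside the class's margin of 0.3 kcal/mol; here the class's rule comes nearer. This step's electronic reaction energy is better taken from ωB97M-V/def2-TZVP, which on the same geometries gives +33.2 kcal/mol.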